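Which bonds have to be made and broken in `CC[C:2]1=[CH:5][C@H:1]2[N:7]=[N:8][C@:9]1(C)[N:6]=[N:11]2>>CC[c:2]1[c:9](C)[n:8][n:7][cH:1][cH:5]1.[N:11]#[N:6]`?

As drawn, from left to right, this step is a retro-Diels-Alder loss of dinitrogen from the bicyclic adduct of an azine and an alkyne.

Two bonds break, C9-N6 and N11-C1, and you find both in the reactant `CC[C:2]1=[CH:5][C@H:1]2[N:7]=[N:8][C@:9]1(C)[N:6]=[N:11]2`. How do you read that reactant? C1 and C9 are its two bridgeheads, and three bridges of two atoms each join them: N11 and N6, N7 and N8, C5 and C2. Breaking C9-N6 and N11-C1 takes out the whole nitrogen bridge. In what form does it leave? As dinitrogen, `[N:11]#[N:6]`: N6-N11, a double bond in the reactant, is a triple bond on the product side. Is any bond made between atoms that were apart? None is, and no new pair of bonded atoms appears anywhere in the step.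

Now look at the other product, `CC[c:2]1[cH:5][cH:1][n:7][n:8][c:9]1C`. It is an aromatic six-membered ring with two adjacent nitrogen atoms. What do the two remaining bridges contribute? In the reactant, N7-N8 and C2-C5 are double bonds, while C9-N8, C9-C2, C1-N7 and C1-C5 are single bonds; on the product side, you see all six drawn as bonds of that one aromatic ring. And what sits at the carbons? C9 carries a methyl group, C1 a hydrogen, and the ethyl group stands on C2.

Throughout this class one molecule becomes two; a reaction energy here is the product side's energy less the reactant side's, taken between the separate, relaxed molecules of the two sides; everything here is at B3LYP-D3(BJ)/def2-SVP in the gas phase, the geometries and harmonic frequencies too. The correction of this step is -2.3 kcal/mol: its reaction energy is -59.1 kcal/mol in electronic energy and -61.4 kcal/mol with zero-point energy. Zero-point energy is what vibrations hold even at absolute zero, and the correction is its change from the reactant side to the product side; one molecule ends as two, so some vibrations have turned into free motion, and the product side holds less zero-point energy. Over 8,900 computed steps of every class in which one molecule becomes two (up to 27 non-hydrogen atoms), the correction has a median of -3.7 kcal/mol, and four in five lie between -5.0 kcal/mol and -2.4 kcal/mol; for any such step of a class not counted here the rule by the count of molecules says: take 3.7 kcal/mol off its electronic reaction energy; margin 1.3 kcal/mol. -2.4 kcal/mol is the median correction of 54 counted steps of this one class; four in five of them lie from -2.5 kcal/mol to -2.2 kcal/mol; this step's own correction lies inside that range. The reaction energy with zero-point energy of a further step of this class is estimated as its electronic reaction energy less 2.4 kcal/mol, the margin being 0.2 kcal/mol, and at least four in five of the counted corrections lie that near the median; such a margin covers the correction alone and says nothing of how accurate either reaction energy is. On this step, by the count of molecules alone, -59.1 kcal/mol less 3.7 kcal/mol gives -62.8 kcal/mol, which lies 1.4 kcal/mol from the computed -61.4 kcal/mol: outside the count's margin of 1.3 kcal/mol. By the class's median, -59.1 kcal/mol less 2.4 kcal/mol, the estimate for this step is -61.5 kcal/mol: a gap of 0.1 kcal/mol to the computed -61.4 kcal/mol, inside the class's margin of 0.2 kcal/mol; the nearer estimate is the class's.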